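`C[C:8]#[N+:1][O-:2].CC(C)(Br)[CH:3]=[O:4]`

The ring to keep in view: C8, N1, O2, C3 and O4, five reacting atoms at the saddle point of `C[C:8]#[N+:1][O-:2].CC(C)(Br)[CH:3]=[O:4]>>CC(C)(Br)[C@@H:3]1[O:2][N:1]=[C:8](C)[O:4]1`.

As drawn, from left to right, this step is a 1,3-dipolar cycloaddition of a nitrile oxide to a carbonyl group.

Reading the left side: C8 carries a methyl group and is triple-bonded to N1, which bears the positive charge, and O2 on N1 bears the negative one. In the other molecule, C3 carries a hydrogen and a carbon with two methyl groups and a bromine, and C3 is double-bonded to O4. Two bonds form, C8-O4 and O2-C3, and O4-C3 drops to a single bond. C8-N1 is a triple bond on the left and a double bond on the right.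

The saddle point and the minima on both sides were optimised at B3LYP-D3(BJ)/def2-SVP. Every other level here is a single point on those geometries. So, how high is the barrier at each level? How much energy separates the two sides? And which way does each level differ from the geometry's own level, and by how much?

The setting, unless another is named: electronic energy, B3LYP-D3(BJ)/def2-SVP, the gas phase, with a barrier measured from the separated molecules. There the calculation finds a 7.0 kcal/mol barrier at B3LYP-D3(BJ)/def2-SVP in the gas phase, in electronic energy, above the separated molecules. A single point with the dispersion term left off comes to a 13.0 kcal/mol barrier at B3LYP/def2-SVP//B3LYP-D3(BJ)/def2-SVP in the gas phase, in electronic energy, above the separated molecules. Changing the basis set gives a 5.0 kcal/mol barrier at B3LYP-D3(BJ)/6-31G(d)//B3LYP-D3(BJ)/def2-SVP in the gas phase, in electronic energy, above the separated molecules. The remaining single point, with another functional and another basis set, gives a 9.4 kcal/mol barrier at PBE0-D3(BJ)/def2-TZVP//B3LYP-D3(BJ)/def2-SVP in the gas phase, in electronic energy, above the separated molecules.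

Now the two sides of the step, in the same sequence of levels. The geometry's own level has a reaction energy of -35.0 kcal/mol at B3LYP-D3(BJ)/def2-SVP in the gas phase, in electronic energy, between the separate, relaxed molecules of the two sides. With the dispersion term left off, the calculation has a reaction energy of -29.3 kcal/mol at B3LYP/def2-SVP//B3LYP-D3(BJ)/def2-SVP in the gas phase, in electronic energy, between the separate, relaxed molecules of the two sides. Next comes a reaction energy of -39.2 kcal/mol at B3LYP-D3(BJ)/6-31G(d)//B3LYP-D3(BJ)/def2-SVP in the gas phase, in electronic energy, between the separate, relaxed molecules of the two sides. The remaining single point yields a reaction energy of -39.2 kcal/mol at PBE0-D3(BJ)/def2-TZVP//B3LYP-D3(BJ)/def2-SVP in the gas phase, in electronic energy, between the separate, relaxed molecules of the two sides.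

Back to the barrier, for the shifts. At B3LYP-D3(BJ)/def2-SVP, in electronic energy, the D3(BJ) dispersion term lowers the barrier, counted from the separated molecules, by 6.0 kcal/mol. On to the change of basis set: with B3LYP-D3(BJ)/def2-SVP as the reference, B3LYP-D3(BJ)/6-31G(d)//B3LYP-D3(BJ)/def2-SVP gives a barrier, counted from the separated molecules, that is 2.0 kcal/mol lower, in electronic energy in the gas phase. And for the remaining single point, with B3LYP-D3(BJ)/def2-SVP as the reference, PBE0-D3(BJ)/def2-TZVP//B3LYP-D3(BJ)/def2-SVP gives a barrier, counted from the separated molecules, that is 2.4 kcal/mol higher, in electronic energy in the gas phase.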